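Can you take me through this step, atom by atom, and tell me how far its barrier moves between two kinds of calculation?

Gladly; start with the drawing, `C[c:1]1[n:9][n:8](-c2ccc([N+](=O)[O-])cc2)[c:3](=O)[o:6]1>>C[C:1]#[N+:9][N-:8]c1ccc([N+](=O)[O-])cc1.O=[C:3]=[O:6]`, and with what sits on the atoms that react. C1 carries a methyl group, and that group stays on C1 on both sides of the arrow. N8 carries a phenyl ring with a nitro group para to the nitrogen, and this ring and its nitro group appear unchanged on the right. C3 carries an exocyclic carbonyl oxygen, drawn with a double bond on both sides. N9 and O6 carry no group at all: each is bonded to its two ring neighbours and nothing else.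

The step drawn here, read from left to right, is a loss of carbon dioxide from a 1,3,4-oxadiazol-2(3H)-one to a nitrile imine.

The reactant, `C[c:1]1[n:9][n:8](-c2ccc([N+](=O)[O-])cc2)[c:3](=O)[o:6]1`, holds a five-membered ring, and going round it one meets C1, N9, N8, C3 and O6, with O6 bonded back to C1. Two ring bonds break, C1-O6 and N8-C3. These two cuts divide the ring into two pieces, one holding C1, N9 and N8, the other holding C3 and O6. The nitrogen-nitrogen bond stays in place. In `C[C:1]#[N+:9][N-:8]c1ccc([N+](=O)[O-])cc1`, C1-N9 is drawn as a triple bond, N9 bears a formal positive charge and N8 a formal negative charge, with the substituted phenyl ring as its one remaining group. In `O=[C:3]=[O:6]`, C3-O6 rises to a double bond, and C3 now bears two double bonds to oxygen.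

Electronic energies in the gas phase, barriers from the reactant at its lowest located minimum; both levels on geometries from B3LYP-D3(BJ)/def2-SVP.

52.9 kcal/mol at B3LYP-D3(BJ)/def2-SVP, 50.4 kcal/mol at B3LYP-D3(BJ)/def2-TZVP: this step's barrier moves by -2.5 kcal/mol between the two.

That move has a median of -2.6 kcal/mol in its class (54 steps computed alike) and runs from -3.3 kcal/mol to -2.5 kcal/mol in eight of ten: this step lies at the upper edge of that span.

A next step of this class computed alike: its barrier at B3LYP-D3(BJ)/def2-SVP plus the class's median, give or take 0.7 kcal/mol, is what to expect at B3LYP-D3(BJ)/def2-TZVP: it held in eight of ten or more of these steps.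

This step's own sum, 50.3 kcal/mol, misses its barrier at B3LYP-D3(BJ)/def2-TZVP by 0.1 kcal/mol: within the allowance; without the median added the miss is 2.5 kcal/mol; this step is one of the 54 steps counted.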